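`CS[C:3](=[S:8])[O:9][C@@:7](C)(Cc1ccco1)[CH3:5]`

The central carbon C3 of the starting material carries three groups as drawn: a methylthio group, the sulfur S8 through a double bond, and the oxygen O9. O9 leads on to C7, a carbon with no hydrogen of its own. C7 holds O9, a methylene group linked to a furan ring, and two methyl groups, the second of which is C5. H5 is one of the hydrogens on C5, so the drawing places a hydrogen on the carbon next to C7, and S8 stands at the other end of the atoms H5, C5, C7, O9, C3 and S8. The step is written as `CS[C:3](=[S:8])[O:9][C@@:7](C)(Cc1ccco1)[CH3:5]>>CS[C:3]([SH:8])=[O:9].C[C:7](Cc1ccco1)=[CH2:5]`. The step drawn here, read from left to right, is a Chugaev elimination.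

Setting the two sides against each other, the H5-S8 bond forms, while the C5-H5 bond and the C7-O9 bond break. C5-C7 rises to a double bond, O9-C3 rises to a double bond, and C3-S8 drops to a single bond. The furan ring and the methylthio group are drawn alike on both sides.

The saddle point and the minima on both sides were optimised at B3LYP-D3(BJ)/def2-SVP in the gas phase, and at that saddle point the reacting atoms form a ring of six atoms. Every other level named here is a single point on those geometries. How high is the barrier at the geometry's own level? What does each other level give for this saddle point, and how far do those values lie from the first?

What follows is electronic energy at B3LYP-D3(BJ)/def2-SVP in the gas phase, with each barrier counted from the reactant at its lowest located minimum, wherever nothing else is named. The step has a barrier of 29.5 kcal/mol in electronic energy above the reactant at its lowest located minimum at B3LYP-D3(BJ)/def2-SVP in the gas phase. With the dispersion term left off, the calculation gives a barrier of 29.8 kcal/mol in electronic energy above the reactant at its lowest located minimum at B3LYP/def2-SVP//B3LYP-D3(BJ)/def2-SVP in the gas phase. Keeping that term and turning to another basis set brings a barrier of 29.7 kcal/mol in electronic energy above the reactant at its lowest located minimum at B3LYP-D3(BJ)/6-31G(d)//B3LYP-D3(BJ)/def2-SVP in the gas phase. A different functional with a different basis set stands behind a barrier of 31.4 kcal/mol in electronic energy above the reactant at its lowest located minimum at PBE0-D3(BJ)/def2-TZVP//B3LYP-D3(BJ)/def2-SVP in the gas phase. The remaining level yields a barrier of 35.7 kcal/mol in electronic energy above the reactant at its lowest located minimum at ωB97M-V/def2-TZVP//B3LYP-D3(BJ)/def2-SVP in the gas phase.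

Now the two sides of the step. The reference value is a reaction energy that comes to 17.4 kcal/mol in electronic energy between the separate, relaxed molecules of the two sides at B3LYP-D3(BJ)/def2-SVP in the gas phase. With the dispersion term left off the figure is a reaction energy that comes to 7.8 kcal/mol in electronic energy between the separate, relaxed molecules of the two sides at B3LYP/def2-SVP//B3LYP-D3(BJ)/def2-SVP in the gas phase, and the other basis set brings a reaction energy that comes to 20.0 kcal/mol in electronic energy between the separate, relaxed molecules of the two sides at B3LYP-D3(BJ)/6-31G(d)//B3LYP-D3(BJ)/def2-SVP in the gas phase. The two remaining levels give a reaction energy that comes to 15.0 kcal/mol in electronic energy between the separate, relaxed molecules of the two sides at PBE0-D3(BJ)/def2-TZVP//B3LYP-D3(BJ)/def2-SVP in the gas phase and a reaction energy that comes to 14.3 kcal/mol in electronic energy between the separate, relaxed molecules of the two sides at ωB97M-V/def2-TZVP//B3LYP-D3(BJ)/def2-SVP in the gas phase.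

How far, then, does each barrier stand from the value at the geometry's own level? The dispersion term comes up for review at the start. At B3LYP-D3(BJ)/def2-SVP, in electronic energy, the D3(BJ) dispersion term moves the barrier, counted from the reactant at its lowest located minimum, by 0.3 kcal/mol: the two values count as about the same. The change of basis set is next: with B3LYP-D3(BJ)/def2-SVP as the reference, B3LYP-D3(BJ)/6-31G(d)//B3LYP-D3(BJ)/def2-SVP moves the barrier, counted from the reactant at its lowest located minimum, by no more than 0.2 kcal/mol, in electronic energy in the gas phase: the two values count as about the same. Turning to the next level, with B3LYP-D3(BJ)/def2-SVP as the reference, PBE0-D3(BJ)/def2-TZVP//B3LYP-D3(BJ)/def2-SVP gives a barrier, counted from the reactant at its lowest located minimum, that is 1.9 kcal/mol higher, in electronic energy in the gas phase. And for the remaining level, with B3LYP-D3(BJ)/def2-SVP as the reference, ωB97M-V/def2-TZVP//B3LYP-D3(BJ)/def2-SVP gives a barrier, counted from the reactant at its lowest located minimum, that is 6.2 kcal/mol higher, in electronic energy in the gas phase.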